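`C(=C1\c2c(NC1=O)ccc(F)c2)/c1c(C)[c:5](c[nH]1)[NH:1][C:2]([CH2:4][N:6](C)C)=[O:3]`

Both sides of this step share every bond: the fluorinated oxindole, the alkene link to the pyrrole ring, the methyl group on the ring carbon next to C5, and the dimethylamino group on the methylene C4 all stay put. Here is the molecule: `C(=C1\c2c(NC1=O)ccc(F)c2)/c1c(C)[c:5](c[nH]1)[NH:1][C:2]([CH2:4][N:6](C)C)=[O:3]` The moving part is C2-N1, the bond joining the carbonyl carbon C2 to the nitrogen N1, which holds H1 and the pyrrole carbon C5. The step is a turn about the bond from carbon to nitrogen of an N-aryl amide. At the outset H1 stands on the side of O3, and at the finish C5 does. Both energies and geometries were obtained with a neural network potential named OrbMol v2.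

Given the drawing, the kind of step and a note on the starting form, and no number, the forecaster judged the start to be the less favourable cis amide, with the pyrrole ring sitting against the dimethylaminomethyl arm. It reasoned that the methyl group beside C5 forced that ring to twist, leaving it little conjugation with the nitrogen. It took the end for the usual trans amide, helped by a mild attraction between the ring edge and O3. It also counted a weak, bent hydrogen bond from H1 to the lone pair of N6 as an extra gain in the gas phase, and therefore placed the end well below the start. For the barrier, it thought the amide resonance had to be broken, and that the strained cis start had already paid part of that cost. At the saddle point it pictured N1 turning pyramidal, its lone pair leaving the carbonyl system and the axis stretching toward a single bond.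

The measure is gas-phase electronic energy, from the starting minimum. The calculation gives the step a barrier of 14.8 kcal/mol. The path began from a single starting conformer. The second minimum sits 1.1 kcal/mol below the first. The finish then faces a return barrier of 15.9 kcal/mol. On the barrier the forecaster gave 13.0 kcal/mol, which is 1.8 kcal/mol too low. The guess of -6.0 kcal/mol for the end minus the start ended up 4.9 kcal/mol too low. OrbMol v2 stands in for ωB97M-V in def2-TZVPD.

Now the shape of the climb, starting with the axis itself. C2-N1 is 1.37 Å at the outset, 1.45 Å at the top and 1.36 Å at the finish. For the axis at the saddle point the guess was 1.43 Å, 0.02 Å too short. The carbonyl and its other neighbour follow along: C2-O3 is 1.22 Å at the outset, 1.20 Å at the top and 1.22 Å at the finish, and C2-C4 is 1.51 Å at the top, against 1.53 Å at the outset and 1.53 Å at the finish. Next come the two torsions that track the turn. At the outset the torsion angle O3-C2-N1-H1 is about 0°, at the top 67°, at the finish about 180°. At the top the torsion angle O3-C2-N1-C5 comes to -58°; it is about 175° at the outset and about 0° at the finish. At the top H1 and C5 straddle the carbonyl plane and lean toward O3. Look at the nitrogen as well. At the top the angle sum at N1 comes to about 335°; it is 360° at the outset and 360° at the finish. Just one of the two ways over the top was calculated. Two neighbouring bonds join in on the pyrrole side and the arm side. A turn about C5-N1 comes with the motion. C2-C4 turns as well on the way, and the dihedral angle N1-C2-C4-N6 passes from about -105° through 180° at the top to about -135°.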